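Question: what does "the barrier" mean for the shift of the trimethylsilyl group in `C[Si:8](C)(C)[CH2:1][C:2](=[O:9])c1ccco1` from carbon to oxygen, giving `C=C(O[Si](C)(C)C)c1ccco1`, and how does the quoted value depend on the kind of energy and on the starting point of the count?

As drawn, Si8 carries three methyl groups and the methylene carbon C1. C1 is joined to the carbonyl carbon C2, which bears O9 and a furyl ring. In the product Si8 sits on O9 and C1 is a terminal methylene end. Si8-O9 forms and Si8-C1 breaks; C1-C2 rises to a double bond and C2-O9 drops to a single bond.

The forecaster pictured silicon bound to both C1 and O9 at the saddle point, in a small ring that should cost energy. It reasoned that the readiness of silicon to take a fifth ligand would keep the cost below that of a plain bond cleavage. The furyl group was expected to help the transition state somewhat. For the reaction energy, the forecaster reasoned that the stronger bond from silicon to oxygen should outweigh the trade of a carbonyl double bond for a carbon-carbon double bond.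

A convention comes before any value: unless something else is named, an energy here is an electronic energy at ωB97M-V/def2-TZVP on geometries from B3LYP-D3(BJ)/def2-SVP in the gas phase, and a barrier is counted from the reactant at its lowest located minimum. In that convention the calculation finds a 31.4 kcal/mol barrier in electronic energy above the reactant at its lowest located minimum at ωB97M-V/def2-TZVP//B3LYP-D3(BJ)/def2-SVP in the gas phase. Concerning this height, the blind forecast of 30.0 kcal/mol for the barrier in electronic energy above the reactant at its lowest located minimum at ωB97M-V/def2-TZVP//B3LYP-D3(BJ)/def2-SVP in the gas phase lies 1.4 kcal/mol under the calculated value and counts as a hit. The blind forecast of -10.0 kcal/mol for the reaction energy in electronic energy between the separate, relaxed molecules of the two sides at ωB97M-V/def2-TZVP//B3LYP-D3(BJ)/def2-SVP in the gas phase lies 1.7 kcal/mol under the calculated value and counts as a hit.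

Now the kind of energy. With the vibrations included, going from electronic energy to electronic energy with zero-point energy at B3LYP-D3(BJ)/def2-SVP in the gas phase lowers the barrier, counted from the reactant at its lowest located minimum, by 1.1 kcal/mol. One kind further on, going from electronic energy to enthalpy at B3LYP-D3(BJ)/def2-SVP in the gas phase lowers the barrier, counted from the reactant at its lowest located minimum, by 1.4 kcal/mol. For the free energy, going from electronic energy to free energy (harmonic, 1 atm) at B3LYP-D3(BJ)/def2-SVP in the gas phase moves the barrier, counted from the reactant at its lowest located minimum, by 0.5 kcal/mol, which counts as about the same. With the other treatment of low modes, the saddle point stands at a 30.7 kcal/mol barrier in free energy (low modes after Grimme, 1 atm) above the reactant at its lowest located minimum at ωB97M-V/def2-TZVP//B3LYP-D3(BJ)/def2-SVP in the gas phase. The standard state of a free energy for dissolved species refers every species to unit molar concentration in place of unit pressure. On that standard state the climb comes out as a 30.9 kcal/mol barrier in free energy (harmonic, 1 M) above the reactant at its lowest located minimum at ωB97M-V/def2-TZVP//B3LYP-D3(BJ)/def2-SVP in the gas phase.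

Then the starting point of the count. Following the path back from the saddle point to its own end leaves a 31.4 kcal/mol barrier in electronic energy above the minimum at the reactant end of the path at ωB97M-V/def2-TZVP//B3LYP-D3(BJ)/def2-SVP in the gas phase.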